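We start where the forecaster starts. It sees the drawn structures, the bonds that change, the level, the medium and the question asked, and it sees no number of the calculation. We put the same drawing on the board: `[CH:3]#[N+:1][NH-:9].CC(=O)OC[C:2]1=[CH:5]CCCC1>>CC(=O)OC[C@@:2]12CCCC[C@@H:5]1[NH:9][N:1]=[CH:3]2`. The step drawn here, read from left to right, is a 1,3-dipolar cycloaddition of a nitrile imine to an alkene. Partner A is `[CH:3]#[N+:1][NH-:9]`, which bears N1, C3 and N9, and partner B is `CC(=O)OC[C:2]1=[CH:5]CCCC1`, which bears C2 and C5.

Let us read the drawing slowly. In partner A the chain runs from C3 through N1 to N9. C3 carries one hydrogen and a triple bond to N1, N1 carries the formal positive charge, and N9 carries one hydrogen and the formal negative charge. Partner B is a six-membered ring with the double bond C2-C5 in it. C2 bears the arm with the ester group, and C5 bears one hydrogen. On the product side C3-C2 and N9-C5 have formed, C3-N1 has dropped to a double bond, and C2-C5 has dropped to a single bond. The six-membered ring survives in the drawing, and a new five-membered ring shares C2 and C5 with it.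

Now we follow the forecaster's thinking. The forecaster reasoned that a small unsubstituted partner A should be highly reactive. It judged that the approach of C3 to the fully substituted C2 would cost some energy and would push C3-C2 outward. The forecaster expected N9 to reach the methine carbon C5 more freely. It reasoned that a lead for the carbon end should roughly balance the cost at C2, so the two forming distances should be similar, with C3-C2 slightly the longer. The forecaster argued that a strongly exergonic step should have an early transition state, with both forming bonds still long. The forecaster expected a barrier shaped by the reactivity of partner A and the cost at C2.

With that on the board, we turn to the optimised structures and take the carbon end of partner A. In the calculation we find a C3-C2 distance of 1.53 Å at the product end of the path and a C3-C2 distance of 2.23 Å at the transition state. The forecast of 2.32 Å for C3-C2 was 0.09 Å too long, which counts as a hit.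

We move across the ring to the nitrogen end, where the computed path has an N9-C5 distance of 1.48 Å at the product end of the path and an N9-C5 distance of 2.46 Å at the transition state. For this contact, the forecast of 2.27 Å for N9-C5 was 0.19 Å too short. The guess that C3-C2 would be slightly the longer forming bond does not hold: at the transition state it is the shorter of the two.

Distances alone leave us wanting a second scale, and here bond orders are Wiberg bond orders in the IAO basis and charges are IAO charges, at B3LYP-D3(BJ)/def2-SVP. How far has each bond come? The two new bonds stand at C3-C2 with a bond order of 0.28 at the transition state and N9-C5 with a bond order of 0.23. Among the bonds the partners bring with them, we write down C3-N1 with a bond order of 2.08, C2-C5 with a bond order of 1.58 and N1-N9 with a bond order of 1.48. C3-C2 has made 29% of its change in bond order, and N9-C5 has made 23% of its change in bond order. On average the two forming bonds stand at 26% of their change in bond order. The blind forecast that the transition state would be early holds: this is an early transition state.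

We also want to see the frontier orbitals of the two partners. The gap from the HOMO of partner B to the LUMO of partner A at B3LYP-D3(BJ)/def2-SVP, 6.0 eV, is smaller than the gap from the HOMO of partner A to the LUMO of partner B at B3LYP-D3(BJ)/def2-SVP, 6.7 eV. Next we ask what the partners carry at the saddle point, and we write down a net charge of -0.02 e on partner A at the transition state and a net charge of 0.02 e on partner B at the transition state.

That leaves the energies, and we need the convention on the board: unless something else is named, barriers are counted from the complex of the two partners and given in free energy (low modes after Grimme, 1 M), in the gas phase, at ωB97M-V/def2-TZVP//B3LYP-D3(BJ)/def2-SVP. From one end of the path to the other we have a -50.7 kcal/mol reaction energy between the minima at the two ends of the path, in free energy (low modes after Grimme, 1 M) at ωB97M-V/def2-TZVP//B3LYP-D3(BJ)/def2-SVP in the gas phase. How high is the climb on the way? The barrier in free energy (low modes after Grimme, 1 M) above the complex of the two partners in the gas phase, always with the saddle point and the minima on both sides as optimised at B3LYP-D3(BJ)/def2-SVP, comes to 14.4 kcal/mol at B3LYP-D3(BJ)/def2-SVP, 15.9 kcal/mol at M06-2X/6-31G(d), 14.9 kcal/mol at PBE0-D3(BJ)/def2-TZVP, 18.8 kcal/mol at ωB97X-D/def2-TZVP and 16.5 kcal/mol at ωB97M-V/def2-TZVP. The blind forecast of 13.0 kcal/mol for the barrier in free energy (low modes after Grimme, 1 M) above the complex of the two partners at ωB97M-V/def2-TZVP//B3LYP-D3(BJ)/def2-SVP in the gas phase was 3.5 kcal/mol too low.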